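What can be read off the drawings before any energy is asked for? The diene `Cl[C:9]1=[CH:2][CH:7]=[CH:3]C1` is a five-membered ring that bears a chlorine on C9, while C3 at the other end of the diene carries only hydrogen. In `[CH2:8]=[C:6](Cl)C(=O)OC`, C6 holds both a chlorine and the methyl ester group, and C8 is a plain methylene end. C9-C8 forms and C3-C6 forms. C2-C7 rises to a double bond while C9-C2, C3-C7 and C6-C8 drop to single bonds, and a bridged bicycle results. At the saddle point the reacting atoms make a ring of six atoms, in the exo arrangement.

How high would one place the climb from the structures alone? The forecaster reasoned that the ring fixes the diene in its reactive shape, so that no price would be paid for reaching it. It reasoned that chlorine and ester on C6 should make the alkene reactive. The forecaster judged that the chlorine on C9 would make the diene somewhat poorer in electrons. It thought the orientation drawn was not the one that polarisation would like best, so the climb should lie somewhat above that of an unsubstituted pair. For the reaction energy, the forecaster argued that two pi bonds are traded for two sigma bonds, and it expected the substituents on C6 and C9 to take a little away from the release.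

A number needs its convention first: energies are given in electronic energy at ωB97M-V/def2-TZVP//B3LYP-D3(BJ)/def2-SVP in the gas phase, unless something else is named, and a barrier is counted from the separated molecules. The saddle point then stands at a 12.9 kcal/mol barrier in electronic energy above the separated molecules at ωB97M-V/def2-TZVP//B3LYP-D3(BJ)/def2-SVP in the gas phase. On that height, the blind forecast of 17.0 kcal/mol for the barrier in electronic energy above the separated molecules at ωB97M-V/def2-TZVP//B3LYP-D3(BJ)/def2-SVP in the gas phase came out 4.1 kcal/mol too high. The far side of the step lies at a -32.6 kcal/mol reaction energy in electronic energy between the separate, relaxed molecules of the two sides at ωB97M-V/def2-TZVP//B3LYP-D3(BJ)/def2-SVP in the gas phase. The blind forecast of -36.0 kcal/mol for the reaction energy in electronic energy between the separate, relaxed molecules of the two sides at ωB97M-V/def2-TZVP//B3LYP-D3(BJ)/def2-SVP in the gas phase came out 3.4 kcal/mol too low.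

Is the electronic value the only one that can be quoted for this saddle point? With vibrations included, going from electronic energy to electronic energy with zero-point energy at B3LYP-D3(BJ)/def2-SVP in the gas phase raises the barrier, counted from the separated molecules, by 1.5 kcal/mol. One kind further, going from electronic energy to enthalpy at B3LYP-D3(BJ)/def2-SVP in the gas phase moves the barrier, counted from the separated molecules, by 0.9 kcal/mol, which counts as about the same. The free energy of activation is the difference in free energy between the saddle point and its starting molecules, the quantity that enters a rate expression. For it, going from electronic energy to free energy (harmonic, 1 atm) at B3LYP-D3(BJ)/def2-SVP in the gas phase raises the barrier, counted from the separated molecules, by 15.3 kcal/mol. What remains to be known is how the low modes are handled and which standard state is chosen. With both settled, the calculation arrives at a 26.7 kcal/mol barrier in free energy (low modes after Grimme, 1 M) above the separated molecules at ωB97M-V/def2-TZVP//B3LYP-D3(BJ)/def2-SVP in the gas phase.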